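`[Cl:1][C:3][Cl:8].[CH:7]#[CH:2]>>[Cl:1][C:3]1([Cl:8])[CH:7]=[CH:2]1`

`[Cl:1][C:3][Cl:8].COC(=O)C[C:2]#[CH:7]>>COC(=O)C[C:2]1=[CH:7][C:3]1([Cl:1])[Cl:8]`

The two reactions shown share their class: either one, taken from left to right as drawn, is an addition of a singlet carbene to an alkyne (a cyclopropene forms).

One group separates the two structures: where the hydrogen member has a hydrogen atom on C2, the (methoxycarbonyl)methyl member has a (methoxycarbonyl)methyl group. The left-hand side of each reaction holds two separate molecules. One is the same in both members: a carbon atom, C3, bonded to the two chlorine atoms Cl1 and Cl8 and to nothing else. The other is an alkyne whose triple bond joins C7 and C2. The right-hand side of each reaction is one molecule, built around a three-membered ring of C3, C7 and C2. Two bonds are new there, C3-C7 and C3-C2, and both chlorine atoms remain on C3. C7-C2 is a triple bond on the left-hand side and a double bond in the ring on the right-hand side; as drawn, no bond is gone entirely. C2 is therefore an atom whose bonds change, and the varied group sits directly on it on both sides. In the (methoxycarbonyl)methyl member, a methylene carbon is the atom bonded to C2, and the ester group is attached to that methylene carbon, outside the ring on the right-hand side.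

Reaction energies are ranked with their signs, the more negative being the lower, and not ranked at 1.0 kcal/mol or less apart; a reaction energy is, for both members, the difference between the separate, relaxed molecules of the two sides, left-hand side subtracted from right-hand side; the reaction energies compared are electronic ones, for the gas phase; reactants and products keep the structures optimised at B3LYP-D3(BJ)/def2-SVP, at whichever level their energy is computed. The reaction energies at B3LYP/def2-SVP are -66.1 kcal/mol (the hydrogen member) and -68.2 kcal/mol (the (methoxycarbonyl)methyl member), so that the (methoxycarbonyl)methyl member lies 2.1 kcal/mol lower. Taken at B3LYP-D3(BJ)/def2-SVP, the reaction energy is -69.8 kcal/mol in the hydrogen member's case and -73.2 kcal/mol in the (methoxycarbonyl)methyl member's: a difference of 3.4 kcal/mol, and the (methoxycarbonyl)methyl member lies lower. The (methoxycarbonyl)methyl member's reaction energy less the hydrogen member's equals the energy of an exchange on paper, in which the (methoxycarbonyl)methyl member's reaction runs forwards and the hydrogen member's backwards. Putting B3LYP-D3(BJ)/def2-SVP in place of B3LYP/def2-SVP shifts the hydrogen member's reaction energy by -3.7 kcal/mol and the (methoxycarbonyl)methyl member's by -5.0 kcal/mol; that takes the difference from -2.1 kcal/mol to -3.4 kcal/mol: a change of 1.3 kcal/mol. For this class the count runs over 249 pairs, which draw on 147 reactions: signs aside, the median is 4.6 kcal/mol for a reaction energy's shift and 0.3 kcal/mol for a difference's change, and 0.8 kcal/mol bounds the change in eight pairs out of ten; a lower member is named at B3LYP/def2-SVP in 67 pairs; at B3LYP-D3(BJ)/def2-SVP that member stays lower in 54, gives way in 1, and the call is too close in 12; the pairs counted for the class include this pair. If a further pair from the class is to be judged, take the difference at B3LYP-D3(BJ)/def2-SVP to be its value at B3LYP/def2-SVP: within 0.8 kcal/mol of that value eight times out of ten; the lower member stays the lower in 54 of 67 pairs that can be ranked; single reaction energies are shifted at least twice as much, 4.6 kcal/mol against 0.3 kcal/mol in the median; the accuracy of either level is not what these counts test. Carried over unchanged, this pair's difference would be off by 1.3 kcal/mol, outside the 0.8 kcal/mol allowed; and the (methoxycarbonyl)methyl member keeps the lower reaction energy from B3LYP/def2-SVP to B3LYP-D3(BJ)/def2-SVP.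

How often such an estimate holds was counted on some computed cases of the class; for further cases it may hold less often.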